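The dipole `C[N+:4](=[CH2:9])[N-:2]C(=O)C(F)(F)F` places its formal charges on neighbouring nitrogens. N4 is positive and bears a methyl group and the methylene end C9, while N2 is negative and bears a trifluoroacetyl group. The alkene `C[CH:6]=[CH2:1]` carries a methyl group on C6 and only hydrogens on C1. The reacting ends of the dipole are C9 and N2, and the two ends of the alkene are different, which opens a fork.

One pairing, drawn as `C[N+:4](=[CH2:9])[N-:2]C(=O)C(F)(F)F.C[CH:6]=[CH2:1]>>C[N:4]1[CH2:9][C@H:6](C)[CH2:1][N:2]1C(=O)C(F)(F)F`, forms C9-C6 and N2-C1 and puts the substituted carbon at carbon. The other pairing, drawn as `C[N+:4](=[CH2:9])[N-:2]C(=O)C(F)(F)F.C[CH:6]=[CH2:1]>>C[N:4]1[CH2:9][CH2:1][C@@H:6](C)[N:2]1C(=O)C(F)(F)F`, forms C9-C1 and N2-C6 and puts the substituted carbon at nitrogen. On either pairing, C9-N4 drops to a single bond and C1-C6 drops to a single bond. Each pairing closes a five-membered ring and comes in two arrangements, exo and endo, which makes four paths from the same starting structures. The exo paths lead to `C[C@H]1CN(C)N(C(=O)C(F)(F)F)C1` and `C[C@@H]1CCN(C)N1C(=O)C(F)(F)F`, the endo paths to `C[C@@H]1CN(C)N(C(=O)C(F)(F)F)C1` and `C[C@H]1CCN(C)N1C(=O)C(F)(F)F`. Within each pairing the two drawn products are mirror images, and the hand shown is arbitrary, since each path gives both enantiomers.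

The forecaster reasoned that the trifluoroacetyl group would pull electron density out of the dipole. It reasoned that the filled orbital of the alkene would then meet the empty orbital of the dipole. That empty orbital should sit most heavily on C9, and the filled orbital should be largest on C1. The forecaster expected that matching these two lobes would favour the C9-C1 pairing, and that the reverse pairing would cost more. The forecaster expected that the methyl group on C6 would sit near the methyl on N4 and the trifluoroacetyl group in the endo arrangement, and that exo would lie below endo at each pairing. It expected that the gap between the arrangements would be smaller than the gap between the pairings.

Unless the sentence names something else, read every energy as electronic energy at ωB97M-V/def2-TZVP on geometries from B3LYP-D3(BJ)/def2-SVP in the gas phase and every barrier as measured from the separated molecules. The blind forecast that the barriers would rise in the order the exo substituted carbon at nitrogen path, the endo substituted carbon at nitrogen path, the exo substituted carbon at carbon path and the endo substituted carbon at carbon path holds as far as the calculation tells them apart: in rising order of the barrier in electronic energy above the separated molecules at ωB97M-V/def2-TZVP//B3LYP-D3(BJ)/def2-SVP in the gas phase: the exo substituted carbon at nitrogen path, 9.5 kcal/mol; the endo substituted carbon at nitrogen path, 11.4 kcal/mol; the exo substituted carbon at carbon path, 12.5 kcal/mol, and the endo substituted carbon at carbon path, 13.1 kcal/mol, about the same.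

The exo substituted carbon at nitrogen path is favoured over the endo substituted carbon at nitrogen path, of the paths computed. In the calculation, the barrier in electronic energy above the separated molecules at ωB97M-V/def2-TZVP//B3LYP-D3(BJ)/def2-SVP in the gas phase of the exo substituted carbon at nitrogen path lies 1.9 kcal/mol below that of the endo substituted carbon at nitrogen path. Staying with the exo arrangement and turning to the other pairing, the barrier in electronic energy above the separated molecules at ωB97M-V/def2-TZVP//B3LYP-D3(BJ)/def2-SVP in the gas phase of the exo substituted carbon at carbon path lies 3.0 kcal/mol above that of the exo substituted carbon at nitrogen path. The series as a whole shows a range of 3.6 kcal/mol between the lowest and the highest value of the barrier in electronic energy above the separated molecules at ωB97M-V/def2-TZVP//B3LYP-D3(BJ)/def2-SVP in the gas phase in the series.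

What do the four transition states look like? Charges are IAO charges and bond orders are Wiberg bond orders in the IAO basis, at B3LYP-D3(BJ)/def2-SVP. In the optimised structures, the transition state is early in all four paths. For the two paths at nitrogen, the two forming bonds have made 30% of their change in bond order on average at the transition state of the exo substituted carbon at nitrogen path, and the two forming bonds have made 31% of their change in bond order on average at the transition state of the endo substituted carbon at nitrogen path. For the two paths at carbon, the two forming bonds have made 30% of their change in bond order on average at the transition state of the exo substituted carbon at carbon path, and the two forming bonds have made 32% of their change in bond order on average at the transition state of the endo substituted carbon at carbon path.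

A second measure compares the two forming bonds with each other. The calculation assigns a synchronicity of 0.72 at the transition state of the exo substituted carbon at nitrogen path, and C9-C1 is further along than N2-C6 at the transition state of the exo substituted carbon at nitrogen path. The endo partner of that path comes to a synchronicity of 0.77 at the transition state of the endo substituted carbon at nitrogen path. For the two paths of the other pairing the values are a synchronicity of 0.85 at the transition state of the exo substituted carbon at carbon path and a synchronicity of 0.85 at the transition state of the endo substituted carbon at carbon path.

The charges on the alkene carbons can be set side by side for the two exo paths. One path carries -0.32 e on C1 at the transition state of the exo substituted carbon at nitrogen path and -0.04 e on C6. The other carries -0.16 e on C6 at the transition state of the exo substituted carbon at carbon path and -0.22 e on C1.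

On the dipole, the atom to look at is N2, which receives a new bond on every path. In rising order of the charge on N2 at the transition state: the exo substituted carbon at nitrogen path, -0.34 e, and the endo substituted carbon at nitrogen path, -0.33 e, about the same; the endo substituted carbon at carbon path, -0.30 e, and the exo substituted carbon at carbon path, -0.30 e, about the same. Does the charge on N2 go along with the barrier here?

Among the four paths, in every pair that differs in both, the lower barrier in electronic energy above the separated molecules at ωB97M-V/def2-TZVP//B3LYP-D3(BJ)/def2-SVP in the gas phase goes with the more negative charge on N2 at the transition state; in one further pair the barrier differs though that charge does not.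

The reaction energies come next. In rising order of the reaction energy in electronic energy between the separate, relaxed molecules of the two sides at ωB97M-V/def2-TZVP//B3LYP-D3(BJ)/def2-SVP in the gas phase: the endo substituted carbon at nitrogen path, -48.3 kcal/mol, and the exo substituted carbon at nitrogen path, -48.3 kcal/mol, about the same; the endo substituted carbon at carbon path, -45.2 kcal/mol, and the exo substituted carbon at carbon path, -45.2 kcal/mol, about the same. Does the reaction energy go along with the barrier here?

Among the four paths, in every pair that differs in both, the lower barrier in electronic energy above the separated molecules at ωB97M-V/def2-TZVP//B3LYP-D3(BJ)/def2-SVP in the gas phase goes with the lower reaction energy between the separate, relaxed molecules of the two sides; in one further pair the barrier differs though the reaction energy does not.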